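`COC(=O)c1ccc([C:4]#[CH:9])cc1.C[S:2][OH:5]`

You start with the bonds to be made and broken, C9-H5, C4-S2 and O5-H5, and you read them off the reaction as drawn: `COC(=O)c1ccc([C:4]#[CH:9])cc1.C[S:2][OH:5]>>COC(=O)c1ccc([C:4](=[CH2:9])[S@@:2](C)=[O:5])cc1`. The step drawn here, read from left to right, is a syn addition of a sulfenic acid to an alkyne over five centres, giving the vinyl sulfoxide. What are the two molecules? The alkyne `[CH:9]#[C:4]c1ccc(C(=O)OC)cc1` is a benzene ring of six carbons with two groups in para positions: a methyl ester and the alkyne itself. C4 is the alkyne carbon bonded to the ring and carries no hydrogen. C9 is the terminal alkyne carbon and carries one hydrogen. The sulfenic acid `C[S:2][OH:5]` is a short chain: a methyl group on S2, S2 bonded to O5, and O5 bearing H5. Which carbon takes which atom? The terminal carbon C9 takes the hydrogen H5, and the ring-bearing carbon C4 takes the sulfur S2. You can see that from the labels alone. And what of the bond between the two alkyne carbons? C9-C4 is drawn triple in the alkyne and double in the product. What is new in the product `[CH2:9]=[C:4](c1ccc(C(=O)OC)cc1)[S@@:2](C)=[O:5]`? C4 bears the ring, S2 and C9. C9 bears two hydrogens, one of them the former H5. S2 bears the methyl group, C4 and O5, with O5 drawn double to it, and the drawing gives S2 a defined configuration.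

Harmonic frequencies, geometries and energies all come from B3LYP-D3(BJ)/def2-SVP, gas phase; both barriers are heights above the separated molecules; throughout this class two molecules meet at the saddle point. At absolute zero the vibrations still hold energy, the zero-point energy; its change up to the saddle point corrects the electronic barrier. This step's correction, -1.7 kcal/mol, is the barrier with zero-point energy, 4.4 kcal/mol, less the electronic barrier, 6.1 kcal/mol. Four in five corrections among 338 counted steps of this class fall between -1.6 kcal/mol and -0.7 kcal/mol; the median is -1.3 kcal/mol; the step told here lies under that range. Once 1.3 kcal/mol was taken off, the electronic barrier came within the margin, 0.6 kcal/mol, of the barrier with zero-point energy in at least four of five counted steps; estimate a further step likewise. Tried on this step: 6.1 kcal/mol with 1.3 kcal/mol taken off comes to 4.8 kcal/mol; the calculation gives 4.4 kcal/mol: 0.4 kcal/mol off, inside the margin; the margin is the greater distance from the median to an end of the range, so a step past the end nearer the median may still fall inside it.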